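In `c1ccc([C:4]([CH:5]=[C:1]=[O:2])=[O:9])cc1.C[C:8]#[CH:7]>>C[c:8]1[c:1](=[O:2])[cH:5][c:4](-c2ccccc2)[o:9][cH:7]1` the bonds to be made are O9-C7 and C1-C8, and no bond has to be broken. As drawn, from left to right, this step is a [4+2] cycloaddition of an alpha-oxoketene with an alkyne to a 4H-pyran-4-one. The alpha-oxoketene carries a phenyl group on C4, and C4 is doubly bonded to O9. C4 is singly bonded to C5, a carbon with one hydrogen. C5 is doubly bonded to C1, the ketene carbon, which bears O2 as a doubly bonded oxygen. The atoms O9, C4, C5 and C1 form an open chain of four atoms, with an oxygen at one end and a carbon at the other. The alkyne is propyne. Its terminal carbon C7 bears one hydrogen, its internal carbon C8 bears the methyl group, and a triple bond joins the two. All three structures are neutral and carry no formal charge.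

Both ends of the chain become bonded to the alkyne. O9 ends up on C7, the carbon with the hydrogen, and C1 ends up on C8, the carbon with the methyl group. Among the bonds already present, O9-C4 drops to a single bond and C5-C1 drops to a single bond. C4-C5 rises to a double bond, and C7-C8 drops to a double bond. The phenyl ring itself takes part in none of these changes and remains a substituent on C4.

What is new in the product is a six-membered ring with O9 as its one ring oxygen, now singly bonded to both C4 and C7. C1 is a ring ketone carbon with O2 outside the ring, and C8 next to it carries the methyl group.

In this class two molecules meet at the saddle point; level, geometries and harmonic frequencies: B3LYP-D3(BJ)/def2-SVP; ideal gases, 298.15 K, 1 atm each; barriers count from the separated molecules. A Gibbs free energy of activation adds to the electronic barrier the changes in zero-point energy, thermal enthalpy and, times minus the temperature, entropy. This reaction's barrier: 16.5 kcal/mol in electronic energy, 29.3 kcal/mol in free energy; the correction is +12.8 kcal/mol. Two molecules become one unit at the saddle point, so free motion turns into vibration: the entropy term alone comes to +12.1 kcal/mol. In the 239 reactions counted for this class the median correction is +12.7 kcal/mol, four in five from +11.4 kcal/mol to +13.9 kcal/mol; here it lies inside that range. Among these reactions a correction of +12.7 kcal/mol brought the electronic barrier to the one in free energy, within a margin of 1.3 kcal/mol, in at least four cases in five. Here: 29.2 kcal/mol by the sum, 29.3 kcal/mol by the calculation: 0.1 kcal/mol apart, inside the margin. On the same geometries the more reliable ωB97M-V/def2-TZVP gives this step an electronic barrier of 24.8 kcal/mol.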